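`CCC[C:6]#[N+:1][S-:8].CS[CH:9]=[CH2:2]>>CCC[C:6]1=[N:1][S:8][CH2:2][C@@H:9]1SC`

`CCC[C:6]#[N+:1][S-:8].c1coc([CH:9]=[CH2:2])n1>>CCC[C:6]1=[N:1][S:8][CH2:2][C@H:9]1c1ncco1`

The two reactions shown share their class: either one, taken from left to right as drawn, is a 1,3-dipolar cycloaddition of a nitrile sulfide to an alkene.

Common to both members: the left-hand side holds the nitrile sulfide, with a propyl chain on C6, a triple bond C6-N1, and S8 on N1, formal plus on N1 and formal minus on S8. Beside it stands an alkene whose terminal methylene carbon is C2 and whose substituted carbon is C9. The right-hand side is one molecule each time, with a five-membered ring. That ring runs C6, N1, S8, C2, C9 and closes back on C6. New on the right: C6-C9 and S8-C2, so two bonds form. Drawn bonds that break outright: none. C9-C2 drops to a single bond. C6-N1 is a triple bond on the left and a double bond on the right, and the formal charges are gone. The one changed group is the substituent on C9. In the methylthio member it is a sulfur carrying a methyl, and that sulfur is bonded straight to C9. In the oxazol-2-yl member it is an oxazole ring, attached through its carbon between oxygen and nitrogen. On both sides the group sits on C9, an atom whose bonds change: an alkene carbon on the left, a ring carbon bonded to C6 and C2 on the right.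

A difference of 1.0 kcal/mol or less is too close to call; above that, the lower reaction energy is the more negative or less positive one; reactants and products keep the structures optimised at B3LYP-D3(BJ)/def2-SVP, where their harmonic frequencies are computed as well; a reaction energy is, for both members, the difference between the separate, relaxed molecules of the two sides, left-hand side subtracted from right-hand side; the level B3LYP-D3(BJ)/def2-SVP and the gas phase are common to the four reaction energies; free energy is meant at 298.15 K, with each molecule as an ideal gas at 1 atm; a product that is one molecule has less free motion than the two reactants had, and only the free energy counts that loss of entropy.

In electronic energy, -43.2 kcal/mol is computed as the reaction energy of the methylthio member, -40.4 kcal/mol as that of the oxazol-2-yl member; the two differ by 2.8 kcal/mol, with the methylthio member the lower.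

In free energy the reaction energy of the methylthio member is -26.5 kcal/mol and that of the oxazol-2-yl member -23.0 kcal/mol, so that the methylthio member lies 3.5 kcal/mol lower.

The difference, the oxazol-2-yl member's reaction energy less the methylthio member's, is itself a reaction energy: that of a formal exchange, the oxazol-2-yl member's reaction run forwards and the methylthio member's run backwards.

The step from electronic energy to free energy changes the reaction energy of the methylthio member by +16.7 kcal/mol and that of the oxazol-2-yl member by +17.4 kcal/mol; the difference reads +2.8 kcal/mol in electronic energy and +3.5 kcal/mol in free energy and so changes by 0.7 kcal/mol.

For this class the count runs over 1,131 pairs, which draw on 621 reactions: signs aside, the median is 17.4 kcal/mol for a reaction energy's shift and 0.7 kcal/mol for a difference's change, and 1.4 kcal/mol bounds the change in eight pairs out of ten; a lower member is named in electronic energy in 879 pairs; in free energy that member stays lower in 802, gives way in none, and the call is too close in 77; that count includes this pair.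

Given a further pair from this class, take the difference in free energy to be its value in electronic energy: within 1.4 kcal/mol of that value eight times out of ten; in 802 of the 879 ranked pairs the lower member stays the same; for a single reaction energy the median shift is 17.4 kcal/mol, two times the difference's 0.7 kcal/mol or more; what is measured is the change of the kind of energy, not the error of the harmonic treatment.

This pair: a change of 0.7 kcal/mol in the difference, within the 1.4 kcal/mol that covers eight pairs in ten; in electronic energy as in free energy, the lower reaction energy belongs to the methylthio member.

How often such an estimate holds was counted on some computed cases of the class; for further cases it may hold less often.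

On the same geometries the more reliable ωB97M-V/def2-TZVP gives electronic reaction energies of -48.8 kcal/mol for the methylthio member and -48.2 kcal/mol for the oxazol-2-yl member. By those values the two reaction energies are too close to rank.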